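`CC(C)(C)/[C:9](=[N:4]\C)[C:6](C)=[N+:8]=[N-:5]>>CC(C)(C)[c:9]1[n:4](C)[n:5][n:8][c:6]1C`

`CC/[C:9](=[N:4]\C)[C:6](C)=[N+:8]=[N-:5]>>CC[c:9]1[n:4](C)[n:5][n:8][c:6]1C`

Taken from left to right as drawn, the one reaction is a ring closure of an alpha-diazoimine to a 1,2,3-triazole and so is the other.

Both reactions share one reacting framework: C9 is double-bonded to N4, which carries a methyl group, and single-bonded to C6, which carries a second methyl group and the diazo unit, with N8 bound to C6 and N5 at the end of the chain. The left-hand side of each reaction is this open-chain alpha-diazoimine, with a formal positive charge on N8 and a formal negative charge on N5. The right-hand side of each is a 1,2,3-triazole, a five-membered ring of C9, N4, N5, N8 and C6, and the formal charges are gone. The bond that the right-hand side has and the left-hand side has not is N4-N5, which forms and closes the ring. No bond between two atoms is lost. With the ring written in localised bonds, N4-C9 and C6-N8 each drop to a single bond and C9-C6 rises to a double bond. The one group that differs stands on C9: a tert-butyl group in the tert-butyl member, an ethyl group in the ethyl member. On both sides of each reaction, it sits directly on C9, an atom whose bonds change.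

The reaction energies compared are electronic ones, for the gas phase; a difference of 1.0 kcal/mol or less is too close to call; above that, the lower reaction energy is the more negative or less positive one; reactants and products keep the structures optimised at B3LYP-D3(BJ)/def2-SVP, at whichever level their energy is computed; for both members the reaction energy is taken between the reactant and the product, each at its lowest located minimum, right-hand side less left-hand side.

At B3LYP-D3(BJ)/def2-SVP, -31.8 kcal/mol is computed as the reaction energy of the tert-butyl member, -26.0 kcal/mol as that of the ethyl member: the tert-butyl member is lower in reaction energy by 5.8 kcal/mol.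

The reaction energies at B3LYP-D3(BJ)/def2-TZVP are -30.4 kcal/mol (the tert-butyl member) and -23.9 kcal/mol (the ethyl member), so that the tert-butyl member lies 6.5 kcal/mol lower.

Run the ethyl member's reaction forwards and the tert-butyl member's backwards, on paper: the energy of that exchange is the ethyl member's reaction energy less the tert-butyl member's.

The shifts from B3LYP-D3(BJ)/def2-SVP to B3LYP-D3(BJ)/def2-TZVP are +1.4 kcal/mol (the tert-butyl member) and +2.1 kcal/mol (the ethyl member); the difference between the two changes by 0.7 kcal/mol, from +5.8 kcal/mol to +6.5 kcal/mol.

From 31 reactions of this class 31 pairs were formed and counted: one reaction energy shifts by 2.3 kcal/mol and a pair's difference by 0.3 kcal/mol (median sizes); in eight pairs out of ten the difference changes by 0.8 kcal/mol at most; for the 23 pairs that can be ranked at B3LYP-D3(BJ)/def2-SVP, the ranking at B3LYP-D3(BJ)/def2-TZVP is the same in 23, reversed in none and too close to call in none; this pair is part of that count.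

For one more pair from the class, take the difference as it stands at B3LYP-D3(BJ)/def2-SVP and use that value at B3LYP-D3(BJ)/def2-TZVP: eight pairs out of ten stay within 0.8 kcal/mol; the lower member stays the lower in 23 of 23 pairs that can be ranked; one reaction energy alone shifts by 2.3 kcal/mol in the median, at least double the 0.3 kcal/mol of a difference; agreement between the two settings is counted; the accuracy of either level is a separate matter.

In this pair the difference changes by 0.7 kcal/mol, within the rule's 0.8 kcal/mol; the ranking is the same both times: the tert-butyl member lies lower at B3LYP-D3(BJ)/def2-SVP and at B3LYP-D3(BJ)/def2-TZVP.

How often such an estimate holds was counted on some computed cases of the class; for further cases it may hold less often.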